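`Cl[C:8]([O:4][CH2:7][CH:5]=[CH2:6])=[CH2:2]`

C2-C6 forms, joining two terminal methylene carbons, and O4-C7 breaks, parting the oxygen from a saturated methylene carbon. The whole change, with its atoms labelled, is `Cl[C:8]([O:4][CH2:7][CH:5]=[CH2:6])=[CH2:2]>>Cl[C:8](=[O:4])[CH2:2][CH2:6][CH:5]=[CH2:7]`. The reactant is `[CH2:6]=[CH:5][CH2:7][O:4][C:8](=[CH2:2])Cl`, and its single oxygen, O4, is bonded to two carbons. On one side stands C8, which carries the chlorine atom and is doubly bonded to the methylene carbon C2. On the other side stands the methylene carbon C7, joined to the methine carbon C5, which is doubly bonded to the terminal methylene carbon C6. The chain therefore runs C2, C8, O4, C7, C5, C6, with a double bond at each end. The chlorine on C8 is the one substituent on this chain; every other carbon on it bears hydrogen. The two ends of the chain are the atoms that meet, so the reacting atoms form a ring of six atoms, and at the transition state that ring is a boat. In the same step, C8-O4 rises to a double bond and C7-C5 rises to a double bond, while C2-C8 drops to a single bond and C5-C6 drops to a single bond. The product is `[CH2:7]=[CH:5][CH2:6][CH2:2][C:8](=[O:4])Cl`, an isomer of the reactant with no ring. C8 is now a carbonyl carbon, doubly bonded to O4 and still bearing the chlorine, so the chlorine ends up in an acyl chloride group. From C8 an unbranched chain runs through the methylene carbons C2 and C6 to the methine carbon C5. C7, once attached to the oxygen, is now the methylene end of the terminal double bond, and C6, once that end, is now saturated.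
This reaction's class has a card, which rests on 45 reactions of our own computing; each is, as drawn, a Claisen-type [3,3]-sigmatropic rearrangement of an allyl vinyl or allyl aryl ether, sulfide or amine, and has a path that joins its two ends; all of them are computed here along the path that passes through a boat-shaped saddle point, and start from an allyl vinyl ether with at most one group, at position 2. A barrier counts from the minimum at the reactant end of the path; all energies are electronic, at ωB97M-V/def2-TZVP//B3LYP-D3(BJ)/def2-SVP in the gas phase. Eight of ten barriers of the card lie between 26.7 kcal/mol and 35.8 kcal/mol; the median is 33.2 kcal/mol. How far such an estimate carries, the members show: left out in turn and given the median of the others, they are missed by 2.0 kcal/mol on the mean; for 62% of them the estimate lies within two kcal/mol. For this reaction the estimate, the median of the other members, is 33.2 kcal/mol. The barrier from the calculation itself is 25.9 kcal/mol. Against the card's middle eight tenths this barrier lies under the span's lower end. At 7.3 kcal/mol too high, the estimate's miss is larger than the card's mean error of 2.0 kcal/mol. At the saddle point, C2-C6: between 2.39 Å and 2.53 Å in eight of ten of the card's reactions, 2.40 Å by the card's estimate, 2.55 Å in the calculation; O4-C7: between 1.92 Å and 1.97 Å in eight of ten of the card's reactions, 1.94 Å by the card's estimate, 1.94 Å in the calculation. As judged by how far its bonds have changed, the saddle point is early.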